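At the reactant end two molecules lie side by side and nothing has yet been made between them. One is `C[CH:1]=[N+:5]=[N-:8]`: a methyl-bearing carbon, C1, joined to N5, and N5 joined to the terminal nitrogen N8, with a formal plus on N5 and a formal minus on N8. The other is `CN(C)[CH:9]=[CH2:2]`: a carbon-carbon double bond whose inner carbon, C9, carries the dimethylamino group and whose outer carbon, C2, is a plain methylene end.

The product is `CN(C)[C@H:9]1[N:8]=[N:5][C@@H:1](C)[CH2:2]1`. Reading one drawing against the other shows what must happen. C1-C2 forms, and N8-C9 forms. C2-C9 drops to a single bond, and C1-N5 drops to a single bond as well. The formal charges on the two nitrogens are gone in the product, which is a ring of five atoms with the methyl group and the dimethylamino group on the two carbons next to the nitrogens. The reacting atoms at the transition state also form a ring of five atoms.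

That leaves several things open. How far apart are the ends of the two partners where the bond changes start? Where on the way does the top of the hill lie, and how high is it? Is there a rest between the closing of the two new bonds? And how do the two new bonds stand once the top has been passed?

Two conventions are needed to follow the path. On energies, what follows is electronic energy at B3LYP-D3(BJ)/def2-SVP in the gas phase wherever nothing else is named, with each barrier counted from the complex of the two partners. On bonding, the bond orders are of Wiberg's kind, in the IAO basis.

The place to start looking is the pair of gaps, carbon to carbon and nitrogen to carbon, at the reactant end of the stretch. In the calculation, at 3% of the stretch of the path in which the bonds change the electronic energy at B3LYP-D3(BJ)/def2-SVP in the gas phase is 9.7 kcal/mol above the complex of the two partners, with C1-C2 at 2.60 Å (bond order 0.06), N8-C9 at 2.72 Å (0.05).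

Next comes the question of the summit. By the computed path, the transition state lies at 32% of the stretch of the path in which the bonds change. The structure there has this character: judged by how far the bond changes have come, the transition state is early. Its height comes out as a barrier of 18.8 kcal/mol in electronic energy above the complex of the two partners at B3LYP-D3(BJ)/def2-SVP in the gas phase. A second energy on the same geometry shows a barrier of 21.2 kcal/mol in electronic energy above the complex of the two partners at ωB97M-V/def2-TZVP//B3LYP-D3(BJ)/def2-SVP in the gas phase.

Is there a stop on the way across? As for the shape of the change, along the path the bonds change in one stage.

Each new bond also has its own mark along the stretch. For the carbon-carbon link, C1-C2 is half changed at 39% of the stretch of the path in which the bonds change. For the nitrogen-carbon link, N8-C9 is half changed at 53% of that stretch.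

What remains is to look at the ring on the product side of the summit, with an eye on the same two distances and on the energy relative to the starting complex. On that side, at 75% of the stretch of the path in which the bonds change the electronic energy at B3LYP-D3(BJ)/def2-SVP in the gas phase is 5.8 kcal/mol below the complex of the two partners, with C1-C2 at 1.61 Å (bond order 0.93), N8-C9 at 2.03 Å (0.63).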